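Student: What does this molecule become, and what margin do I keep on a further step of its kind?

Tutor: Take the groups first, in the labelled drawing `C[C:9](=[CH2:6])[N-:2][N+:1]#[C:3]c1ccco1>>C[C:9]1=[N:2][N:1]=[C:3](c2ccco2)[CH2:6]1`. On the left, C3 carries a furan ring, joined through the ring carbon next to the oxygen, and C3 has a triple bond to N1. C9 carries a methyl group and is double-bonded to C6, a methylene end with two hydrogens. N2 links C9 to N1. N1 bears a formal plus charge and N2 a formal minus charge.

The step drawn here, read from left to right, is a 1,5-electrocyclisation of an N-vinyl nitrile imine.

The molecule on the left is an open chain whose one ring is the furan. The molecule on the right has a second ring, five-membered, made of C3, N1, N2, C9 and C6, and it carries no formal charge. The new bond is C3-C6, which closes that ring. No connection drawn on the left is gone on the right. C9-C6 drops to a single bond, and C6 becomes a ring methylene between C3 and C9. N2-C9 rises to a double bond. C3-N1 drops to a double bond.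

A reaction energy is the difference between the reactant and the product, each at its lowest located minimum; the two levels differ in how the energy is computed, not in the structures: the geometries are those of B3LYP-D3(BJ)/def2-SVP; the comparison is of electronic energies in the gas phase.

This step's reaction energy is -47.5 kcal/mol at M06-2X/def2-TZVP and -52.5 kcal/mol at ωB97M-V/def2-TZVP: the reaction energy shifts by -5.0 kcal/mol.

Within the class, over 133 counted steps, the shift has its median at -5.8 kcal/mol; -6.5 kcal/mol to -5.1 kcal/mol holds eight of ten; this step is among those counted and lies over that span.

With a further step of this class in hand, the class's rule gives that step's reaction energy at ωB97M-V/def2-TZVP as the one at M06-2X/def2-TZVP less 5.8 kcal/mol; 0.7 kcal/mol is the margin, that span's farthest reach from its median; the margin is on the shift between the two levels alone, not on how accurate either level is.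

Worked on this step, -47.5 kcal/mol less 5.8 kcal/mol makes -53.3 kcal/mol; the value computed at ωB97M-V/def2-TZVP is -52.5 kcal/mol; the difference, 0.8 kcal/mol, is outside the margin.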